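Given `c1ccc(-[c:1]2nc[cH:2][n:8][n:6]2)cc1.Cl[C:3]#[CH:5]>>Cl[c:3]1[cH:2]cn[c:1](-c2ccccc2)[cH:5]1.[N:8]#[N:6]`, which bonds have to change, and how far apart do two kinds of calculation put the barrier of this step?

Two bonds have to be made, C1-C5 and C2-C3, and two have to be broken, C1-N6 and N8-C2.

As drawn, from left to right, this step is a Diels-Alder reaction of a triazine or pyridazine with an alkyne in which dinitrogen leaves in the same kinetic step.

From the saddle point the path followed at this level leads down to the aromatic ring and dinitrogen and passes the bicyclic adduct's geometry without stopping at a minimum.

Now the molecules, one at a time. The first reactant, `c1ccc(-[c:1]2nc[cH:2][n:8][n:6]2)cc1`, is a six-membered ring with three nitrogens, and N6 and N8 are bonded to each other in it. C1 carries a phenyl group and stands between N6 and the third ring nitrogen, which has no label. C2 carries a hydrogen and stands between N8 and the one unlabelled ring carbon. C1 and C2 face each other across the ring, with N6 and N8 along one side and the two unlabelled atoms along the other. The second reactant, `[CH:5]#[C:3]Cl`, is a two-carbon alkyne: C3 bears the chlorine and C5 bears the hydrogen. The pairing of the ends puts the chlorine-bearing carbon on C2 and the hydrogen-bearing carbon on the phenyl-bearing C1.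

What is new in `Cl[c:3]1[cH:2]cn[c:1](-c2ccccc2)[cH:5]1` is a pyridine ring, six-membered with a single nitrogen, in which C5 stands between C1 and C3. There C1 bears the phenyl group, C3 the chlorine, and C2 and C5 a hydrogen each. N6 and N8 depart as `N#N`.

Gas phase, electronic energies, barriers from the separated molecules; the geometries come from B3LYP-D3(BJ)/def2-SVP.

The barrier of this step: 25.4 kcal/mol at M06-2X/def2-TZVP; 24.5 kcal/mol at ωB97M-V/def2-TZVP; the move, -0.9 kcal/mol.

In its class 296 steps are computed alike, median move -0.5 kcal/mol; the middle eight tenths reach from -1.0 kcal/mol to -0.1 kcal/mol: this step lies inside that span.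

Little comes from the class's median move, -0.5 kcal/mol, so look to the allowance; what carries over to a next step computed alike is the barrier at M06-2X/def2-TZVP plus the class's median, with an allowance of 0.5 kcal/mol, as an estimate of the barrier at ωB97M-V/def2-TZVP: it held in eight of ten or more of these steps.

With nothing added this step's barriers at M06-2X/def2-TZVP and at ωB97M-V/def2-TZVP lie 0.9 kcal/mol apart; once the median is added the distance is 0.4 kcal/mol (the sum: 24.9 kcal/mol): within the allowance.

This step is itself among the 296 steps counted.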